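Notes for later, one radical step, as drawn: `[cH:7]1[cH:6][c:9](/[CH:5]=[CH:3]/C(=O)Nc2sc3cccc(Cl)c3n2)oc1[N+](=O)[O-].[CH3:1]>>s1c2cccc(Cl)c2nc1NC(=O)/[CH:3]=[CH:5]/[C:9]1OC([N+]([O-])=O)=[CH:7][C@@H:6]1[CH3:1]`

First thought on seeing these structures: the forecaster reasoned that the ring would give up some aromatic stabilisation to take on the methyl radical.

The change drawn is an attack of a small carbon radical on a carbon of a five-membered aromatic ring.

To get the drawing straight: the five-membered ring of the substrate holds one oxygen. C9 carries the side chain, with C5 and C3 running out to the amide carbonyl, and the nitro group sits on the other carbon bonded to the ring oxygen. In the product, C6 carries the methyl carbon C1 and C9 carries the unpaired electron. C6-C1 forms, and nothing breaks.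

The forecaster reasoned that the radical at C9 would be well stabilised by the ring oxygen and by conjugation through C5 and C3 into the amide carbonyl. In the forecaster's view the step should be clearly exothermic, and the transition state should come early. The forecaster judged methyl to be slightly nucleophilic, so the electron-poor ring should help through polar effects. It expected attack at a beta furan carbon like C6 to be less favourable than attack at an alpha carbon. The forecaster concluded that the delocalised product radical and the electron-poor ring would roughly offset the lost ring stabilisation. The forecaster judged the barrier from that balance. For an early transition state of this type, the forming C6-C1 bond should be long.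

Now the calculation.

The zero is the separated molecules, with gas-phase electronic energy.

The source of energies and geometries is OrbMol v2, which is a neural network potential.

For this addition the calculation arrives at a 7.4 kcal/mol barrier, and the blind guess of 7.5 kcal/mol for the barrier ended up 0.1 kcal/mol too high. The step as a whole comes with a -28.6 kcal/mol reaction energy between the separate, relaxed molecules of the two sides. The barrier comes from one starting conformer.

On to the geometry, beginning with the ring bonds at C6. One of them shows a C9-C6 distance of 1.36 Å at the start of the path, C9-C6 measuring 1.39 Å at the transition state and C9-C6 measuring 1.51 Å at the end of the path. Its ring neighbour shows C6-C7 measuring 1.42 Å at the path's start, C6-C7 measuring 1.44 Å in the transition state and C6-C7 measuring 1.51 Å at the product end of the path. The link between ring and side chain has C5-C9 at 1.44 Å at the path's reactant end, C5-C9 measuring 1.42 Å at the saddle point and C5-C9 measuring 1.37 Å at the product end. Inside the side chain there is C3-C5 measuring 1.33 Å in the path's first minimum, C3-C5 measuring 1.34 Å in the transition state and C3-C5 measuring 1.38 Å at the end of the path.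

The new bond is the one left to look at, with a C6-C1 length of 1.53 Å at the end of the path. The other picture has C6-C1 at 2.27 Å at the transition state, and the guess of 2.29 Å for C6-C1 lay 0.02 Å too long. The potential was trained to match ωB97M-V in def2-TZVPD. A fit to DFT on like steps raised the energy of the separated reactants by four tenths of a kcal/mol.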